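The question is how high the barrier of the step below stands and what its transition state looks like.

The forecaster could see the drawn structures, the bonds that change, the level and the medium, and it could see no calculated number. The step is `CC[C@H:4]([CH2:5]C1CC1)[O:9][C:1](SC)=[S:8]>>CC/[CH:4]=[CH:5]/C1CC1.CS[C:1](=[O:9])[SH:8]`. The step drawn here, read from left to right, is a Chugaev elimination. In the drawing, C4 carries the ethyl group and O9, C5 carries the cyclopropyl ring and H5, and C1 carries O9, the thiocarbonyl sulfur S8 and the methylthio group. So C4-O9 breaks, H5-C5 breaks and H5-S8 forms, while O9-C1 rises to a double bond, C1-S8 drops to a single bond and C5-C4 rises to a double bond.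

On the barrier, the forecaster reasoned that S8 would be a soft, weak base and that this would keep the climb costly. It thought that C4, as a secondary carbon, would tolerate positive charge as C4-O9 lengthened. It reasoned that the cyclopropyl ring on C5 should stabilise the forming double bond. Both features were expected to lower the barrier somewhat. The forecaster judged that the cost of a six-membered cyclic transition state with a weak sulfur base would keep the barrier up all the same. For the geometry, the forecaster expected C4-O9 to be clearly stretched at the transition state. It pictured H5 in transit between C5 and S8 at the transition state. It concluded that the transition state would be central, neither reactant-like nor product-like.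

For the energies, the setting, unless another is named: free energy (harmonic, 1 M), ωB97M-V/def2-TZVP//B3LYP-D3(BJ)/def2-SVP, the gas phase, with a barrier measured from the minimum at the reactant end of the path. One set of structures, the saddle point and the minima on both sides as optimised at B3LYP-D3(BJ)/def2-SVP, gives a barrier in free energy (harmonic, 1 M) above the minimum at the reactant end of the path in the gas phase of 28.6 kcal/mol at B3LYP-D3(BJ)/def2-SVP, 28.8 kcal/mol at B3LYP/6-31G(d), 28.8 kcal/mol at B3LYP-D3(BJ)/6-31G(d), 33.3 kcal/mol at ωB97X-D/def2-TZVP and 34.8 kcal/mol at ωB97M-V/def2-TZVP. The blind forecast of 34.0 kcal/mol for the barrier in free energy (harmonic, 1 M) above the minimum at the reactant end of the path at ωB97M-V/def2-TZVP//B3LYP-D3(BJ)/def2-SVP in the gas phase lies 0.8 kcal/mol under the calculated value and counts as a hit. For the whole step, the calculation arrives at a -1.4 kcal/mol reaction energy in free energy (harmonic, 1 M) between the minima at the two ends of the path at ωB97M-V/def2-TZVP//B3LYP-D3(BJ)/def2-SVP in the gas phase.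

The geometry comes next. For the bond to oxygen, the optimised structures have C4-O9 measuring 1.46 Å at the reactant end of the path and C4-O9 measuring 2.12 Å at the transition state. The forecast of 2.05 Å for C4-O9 is 0.07 Å shorter than the calculated value and counts as a hit. On the sulfur side, the path ends with H5-S8 measuring 1.35 Å at the product end of the path and passes through H5-S8 measuring 1.85 Å at the transition state. The forecast of 1.65 Å for H5-S8 is 0.20 Å shorter than the calculated value. The bond that the hydrogen leaves appears with H5-C5 measuring 1.10 Å at the reactant end of the path and H5-C5 measuring 1.22 Å at the transition state.

Now the bonding at the saddle point: charges are IAO charges and bond orders are Wiberg bond orders in the IAO basis, at B3LYP-D3(BJ)/def2-SVP. The three bonds drawn as forming or breaking show a C4-O9 bond order of 0.27 at the transition state, an H5-C5 bond order of 0.61 and an H5-S8 bond order of 0.29. Around C1 the computed structure has an O9-C1 bond order of 1.52 and a C1-S8 bond order of 1.30, and the bond between the two alkene carbons shows a C5-C4 bond order of 1.29. The oxygen carries a charge of -0.31 e on O9 at the reactant end of the path and then a charge of -0.44 e on O9 at the transition state.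

The last question is the look of the transition state. C4-O9 stands at 69% of its change in bond order, while H5-C5 stands at 35% of its change in bond order and H5-S8 stands at 30% of its change in bond order. At the transition state, H5-C5 is less advanced than C4-O9, and at the transition state, H5-S8 is less advanced than C4-O9. The path has a single stage. On average the three forming and breaking bonds stand at 45% of their change in bond order at the transition state. The blind forecast that the transition state would be central holds: this is a central transition state.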